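How high is the barrier of this step, and what does its transition state look like?

Begin with what the forecaster could see, and what it could not. It had the structures, the bonds that change, the level of theory and the medium, and it had none of the numbers of the calculation. The reaction as drawn is `CC(C)(O[Si](C)(C)C)[CH:3]=[O+:7][BH3-:1]>>CC(C)(O[Si](C)(C)C)[CH2:3][O:7][BH2:1]`. As drawn, from left to right, this step is a hydride shift from boron to carbon in the Lewis adduct of a borane and a carbonyl compound.

Read the left side atom by atom. B1 carries three hydrogens, H1 among them, and it is bound to O7. O7 is joined to C3 by a double bond. The formal charges are minus on B1 and plus on O7. C3 carries one hydrogen of its own and is bound to a quaternary carbon, which bears two methyl groups and a silyloxy group. On the right side C3 carries the former H1 as well, O7 is bound by single bonds to C3 and to B1, and B1 keeps two hydrogens. The formal charges are gone. The drawn change is this: H1-C3 forms, B1-H1 breaks and C3-O7 drops to a single bond.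

The forecaster reasoned from the charges as drawn. It reasoned that the donated lone pair of O7 would leave C3 strongly electrophilic. The forecaster pictured H1 travelling a short distance through a cyclic arrangement of B1, O7, C3 and H1. Both points should ease the transfer. The forecaster argued that the closed arrangement would carry a cost, and that B1-H1 would have to stretch before the new bond gained strength. The forecaster weighed these opposing effects and guessed a figure for the barrier. It guessed a stretched B1-H1 and a partly made H1-C3 at the transition state, each with a length of its own. The step was expected to release its charge separation and to run strongly downhill. The forecaster concluded that delayed bond formation would offset this downhill pull, and that the transition state would sit central on the path.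

Now to your two questions, the height and the look, in the calculation. Unless something else is named, an energy here is an electronic energy at ωB97M-V/def2-TZVP on geometries from B3LYP-D3(BJ)/def2-SVP in the gas phase, and a barrier is counted from the minimum at the reactant end of the path. The saddle point has a single imaginary frequency of 244i cm-1, and along the path the bonds change in one stage. The climb comes out as a barrier of 13.9 kcal/mol in electronic energy above the minimum at the reactant end of the path at ωB97M-V/def2-TZVP//B3LYP-D3(BJ)/def2-SVP in the gas phase. The blind forecast of 11.0 kcal/mol for the barrier in electronic energy above the minimum at the reactant end of the path at ωB97M-V/def2-TZVP//B3LYP-D3(BJ)/def2-SVP in the gas phase was 2.9 kcal/mol too low. For the whole step the calculation gives a -37.9 kcal/mol reaction energy in electronic energy between the minima at the two ends of the path at ωB97M-V/def2-TZVP//B3LYP-D3(BJ)/def2-SVP in the gas phase.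

Take the geometry next, with the bond that breaks. The optimised structures have a B1-H1 distance of 1.22 Å at the reactant end of the path and a B1-H1 distance of 1.24 Å at the transition state. The forecast of 1.35 Å for B1-H1 was 0.11 Å too long. For the bond that forms, the saddle point has an H1-C3 distance of 2.10 Å. The forecast of 1.45 Å for H1-C3 was 0.65 Å too short. The path closes with an H1-C3 distance of 1.10 Å at the product end of the path.

Now the look of the transition state. By bond order is meant the Wiberg bond order in the IAO basis, by charge the IAO charge, at B3LYP-D3(BJ)/def2-SVP. At the saddle point the calculation has a bond order of 0.06 for H1-C3 at the transition state and a bond order of 0.88 for B1-H1. Around O7 it has a bond order of 1.53 for C3-O7 and a bond order of 0.54 for B1-O7. As for the motion across the saddle point, H1-C3 makes up 99% of the stretching of the two forming and breaking bonds in the imaginary mode, and B1-H1 makes up 1% of the stretching of the two forming and breaking bonds in the imaginary mode. Measured along the whole path, H1-C3 has made 3% of its change in bond order at the transition state, and B1-H1 has made 9% of its change in bond order. The two forming and breaking bonds have made 6% of their change in bond order on average. The blind forecast that the transition state would be central does not hold: this is an early transition state.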